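`CCC[C@@:4](C)([CH3:1])[N+:2](=[O:6])[O-:3]`

Start with what you can read off the drawing, and look at the groups around C4 in `CCC[C@@:4](C)([CH3:1])[N+:2](=[O:6])[O-:3]>>CCC[C:4](C)=[CH2:1].[N:2](=[O:6])[OH:3]`: a nitro group joined through N2, a propyl chain, an unlabelled methyl group and the methyl carbon C1. As drawn, from left to right, this step is a five-centre loss of nitrous acid from a nitroalkane.

What is the reactant, then? It is a nitroalkane whose nitrogen stands on a carbon with three carbon neighbours. How many hydrogens does C4 carry? None. The hydrogen that leaves comes from a neighbouring carbon, and the labels take it from C1, which holds three hydrogens, one of them H1. The unlabelled methyl group and the methylene of the propyl chain next to C4 carry hydrogens as well, yet the drawn step uses H1.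

Where does H1 go? It goes to O3, one of the two oxygens on N2. As drawn, N2 carries a formal positive charge, O3 a formal negative charge, and O6 is double-bonded to N2. Which bonds change in the drawing? The H1-O3 bond forms, the H1-C1 bond breaks, the C4-N2 bond breaks, and C1-C4 rises to a double bond. N2-O3 is drawn single on both sides of the arrow, and N2-O6 is drawn double on both sides.

What do you hold at the end? You hold two molecules: an alkene with a new double bond between C4, still bearing its methyl and propyl groups, and C1, now a methylene end; and nitrous acid, where O3 bears the former H1 and both N2 and O3 are neutral as drawn.

Both barriers are electronic energies in the gas phase, counted from the reactant at its lowest located minimum, on geometries from B3LYP-D3(BJ)/def2-SVP. This step's barrier is 47.3 kcal/mol at M06-2X/def2-TZVP and 45.7 kcal/mol at ωB97M-V/def2-TZVP: it moves by -1.6 kcal/mol. Its class, 37 steps computed alike, has a median of -1.5 kcal/mol for that change, with eight of ten from -1.8 kcal/mol to -1.2 kcal/mol: this step lies inside that span. A next step of this class computed alike: its barrier at M06-2X/def2-TZVP plus the class's median, give or take 0.3 kcal/mol, is what to expect at ωB97M-V/def2-TZVP: it held in eight of ten or more of these steps. For this step the sum is 45.8 kcal/mol and the barrier at ωB97M-V/def2-TZVP 45.7 kcal/mol: 0.1 kcal/mol apart, within the allowance; with nothing added the two barriers lie 1.6 kcal/mol apart; this step is itself among the 37 steps counted.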